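In the reaction as drawn, `C(#CC)Cn1c2c(n(c(=O)n(c2=O)Cc2ccc(c(c2)F)F)C)nc1N1CCN(CC1)C(=O)c1[c:7](nccn1)[Cl:5].c1cc[n-:4]c1>>CC#CCn1c2c(nc1N1CCN(C(c3nccn[c:7]3-[n:4]3cccc3)=O)CC1)n(C)c(n(c2=O)Cc1cc(F)c(cc1)F)=O.[Cl-:5]`, C7 is a ring carbon of the substrate and bears Cl5. One neighbour of C7 is a ring nitrogen of a six-membered ring that holds two nitrogens. The other neighbour is a ring carbon that carries an amide carbonyl group. The amide nitrogen belongs to a piperazine ring, which ties this ring to a fused ring system with a butynyl group and a difluorobenzyl group. The pyrrolide is a five-membered ring with its formal negative charge on N4. One bond forms, C7-N4, and one breaks, C7-Cl5. In the products, the pyrrole ring is bonded to C7 through N4, and Cl5 stands alone as chloride.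

As drawn, the step is an attack of an anion at a halogen-bearing aromatic carbon.

From these structures the forecaster reasoned that C7 was strongly activated by the adjacent ring nitrogen and the amide carbonyl group. The forecaster judged the pyrrolide to have part of its charge spread into its ring. It reasoned that this should limit its strength as a nucleophile. The forecaster assumed that the anion would lie bound against the substrate. Giving up part of that binding to reach C7 should raise the barrier. The very electron-poor ring should act against that cost. The forecaster expected a long forming bond C7-N4 at the transition state. C7-Cl5 should be stretched there, with C7 pyramidalized.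

GFN2-xTB yielded the Wiberg bond orders and the charges. The two outer structures have a C7-Cl5 distance of 1.74 Å at the reactant end of the path and a C7-N4 distance of 1.41 Å at the end of the path. The saddle point itself shows C7-N4 of length 1.98 Å and C7-Cl5 at 1.78 Å in the transition structure. The bonding there adds a C7-N4 bond order of 0.41 and a C7-Cl5 bond order of 0.91. On the forming bond, the guess of 1.85 Å for C7-N4 is 0.13 Å shorter than the calculated value. The guess of 2.02 Å for C7-Cl5 is 0.24 Å longer than the calculated value.

How high is the step?

Energies and geometries come from the neural network potential OrbMol v2.

Values are gas-phase electronic energy, measured from the partners' complex, save where noted. This step has a barrier of 14.6 kcal/mol. The blind guess of 11.0 kcal/mol for the barrier lies 3.6 kcal/mol under the calculated value. For the step as a whole, the calculation finds a reaction energy that comes to -16.6 kcal/mol between the path's two minima, with the products still together as one complex. The barrier is that of a single initial conformer. The potential aims to copy ωB97M-V with def2-TZVPD. To agree with DFT on like steps, the energy of the saddle point was lowered by three tenths of a kcal/mol.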